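A forecaster working from this reaction could see the structures, the bonds that change, the level and the medium, and could see no number of the calculation. The reaction as drawn is `O=S(=O)(c1ccccc1)[CH:2]=[N+:3]=[N-:8].CO[C:5]#[CH:6]>>CO[C:5]1=[CH:6][C@H:2](S(=O)(=O)c2ccccc2)[N:3]=[N:8]1`. The step drawn here, read from left to right, is a 1,3-dipolar cycloaddition of a diazo compound to an alkyne. Partner A is `[N-:8]=[N+:3]=[CH:2]S(=O)(=O)c1ccccc1`, which bears C2, N3 and N8, and partner B is `[CH:6]#[C:5]OC`, which bears C5 and C6.

C2 carries a hydrogen and the phenylsulfonyl group, and it is joined to N3, which is joined in turn to the terminal N8. C5 carries the methoxy group and is triply bonded to C6, which ends in a hydrogen. Two bonds form, C2-C6 and N8-C5, and the ring that closes has five atoms: C2, N3, N8, C5 and C6. C2-N3 drops to a single bond. The triple bond between C5 and C6 is a double bond in the drawn product, where C5 still carries the methoxy group and C2 has become the ring carbon that bears the sulfonyl group.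

The forecaster reasoned that the sulfonyl group would withdraw electrons and, mistakenly, that this would make C2 the electrophilic end of the dipole; in a diazo compound the carbon is the nucleophilic end. It reasoned that the methoxy group would place the largest filled-orbital coefficient on the remote carbon C6. On those premises, the forecaster expected C6 reaching toward C2 to be the dominant interaction, and it expected the N8 to C5 contact to stay behind because N8 would then be the less reactive end of the dipole. The forecaster concluded that C2-C6 would be considerably more advanced than N8-C5 at the transition state. The forecaster judged that such an uneven pair of contacts would make the transition state central. For the height of the step, the forecaster reasoned that bringing two molecules together would add an entropic cost in free energy, and it reasoned that the push-pull match would keep the electronic part moderate.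

The calculation locates a saddle point with a single imaginary frequency of 466i cm-1, and the path has a single stage. In that mode the two new contacts share the motion: of the stretching of the two forming bonds in the imaginary mode, C2-C6 makes up 61%.

The carbon-carbon contact is the natural place to begin with geometry. The computed path has C2-C6 measuring 1.47 Å at the product end of the path and C2-C6 measuring 2.23 Å at the transition state. The forecast of 2.15 Å for C2-C6 was 0.08 Å too short, which counts as a hit.

The nitrogen-carbon contact comes next. For this bond the optimised structures give N8-C5 measuring 1.43 Å at the product end of the path and N8-C5 measuring 2.48 Å at the transition state. The forecast of 2.60 Å for N8-C5 was 0.12 Å too long, which counts as a hit.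

Lengths alone leave open how far the electrons have moved, and bond orders address that question. Here the charges are IAO charges and the bond orders are of Wiberg's kind, in the IAO basis, at B3LYP-D3(BJ)/def2-SVP. The saddle point has C2-C6 with a bond order of 0.29 at the transition state and N8-C5 with a bond order of 0.21. Among the bonds already present in the partners, the same structure has C2-N3 with a bond order of 1.32, C6-C5 with a bond order of 2.45 and N8-N3 with a bond order of 2.26. C2-C6 has covered 27% of the way to its product bond order, and N8-C5 has covered 19% of the way to its product bond order. On average the two forming bonds stand at 23% of their change in bond order. The blind forecast that the transition state would be central does not hold: the transition state is early.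

The remaining question is the energy of the step. Here barriers are counted from the separated molecules; unless something else is named they are given in free energy (harmonic, 1 atm), in the gas phase, at ωB97M-V/def2-TZVP//B3LYP-D3(BJ)/def2-SVP. Across the whole step the calculation places a reaction energy in free energy (harmonic, 1 atm) between the separate, relaxed molecules of the two sides at ωB97M-V/def2-TZVP//B3LYP-D3(BJ)/def2-SVP in the gas phase that comes to -47.7 kcal/mol. The cost of reaching the saddle point can be divided between the partners and their contact: the 18.2 kcal/mol of electronic energy to distort partner A, the 9.8 kcal/mol of electronic energy to distort partner B and the electronic interaction energy of -16.2 kcal/mol between them add up to the barrier of 11.8 kcal/mol in electronic energy above the separated molecules at B3LYP-D3(BJ)/def2-SVP in the gas phase. The final figure for the step is a barrier in free energy (harmonic, 1 atm) above the separated molecules at ωB97M-V/def2-TZVP//B3LYP-D3(BJ)/def2-SVP in the gas phase that comes to 32.3 kcal/mol. The blind forecast of 25.0 kcal/mol for the barrier in free energy (harmonic, 1 atm) above the separated molecules at ωB97M-V/def2-TZVP//B3LYP-D3(BJ)/def2-SVP in the gas phase was 7.3 kcal/mol too low.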